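For the step `c1csc([C:1]#[CH:5])c1.C[BH:6]C>>C[B:6](C)/[CH:5]=[CH:1]/c1cccs1`, which bonds change, how high is the barrier, how long are the changing bonds at the transition state, and where along the path does that transition state lie?

The forecaster thought on seeing the structures that the boron-hydrogen bond would add across the triple bond in a single concerted move through a cyclic arrangement. As drawn, from left to right, this step is a hydroboration of an alkyne by a free monomeric borane, boron and hydrogen adding to one side over four centres. Partner A is `[CH:5]#[C:1]c1cccs1`, which bears C1 and C5, and partner B is `C[BH:6]C`, which bears H6 and B6. In the drawing, C1 carries the thiophene ring and C5 is the terminal carbon of the alkyne, with its own hydrogen. B6 carries two methyl groups and H6. C5-B6 and C1-H6 form and B6-H6 breaks, while C5-C1 is drawn triple on the left and double on the right.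

The forecaster reasoned that the two methyl groups would reduce the Lewis acidity of boron and so raise the barrier somewhat. The forecaster reasoned as well that the electron-rich alkyne with its open terminal carbon should hold the barrier from the complex down. The forecaster concluded that one definite figure could be named for that barrier. For the geometry the forecaster assumed that the carbon-boron bond would form well ahead of the hydrogen transfer. C5-B6 should therefore already be fairly short at the transition state, not far from its length in the product. B6-H6 should be only moderately stretched from its starting length, and H6 should still be largely held by boron. C1-H6 should be only beginning to form. The forecaster concluded that the transition state would lie early, because the triple bond would be close to intact, the boron-hydrogen bond would be barely loosened and the energy release would be large.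

Now to the calculation. Energies are given in electronic energy at ωB97M-V/def2-TZVP//B3LYP-D3(BJ)/def2-SVP in the gas phase, unless something else is named, and a barrier is counted from the complex of the two partners. The frontier orbitals are the place to begin. The calculation places the HOMO of partner A at -6.3 eV at B3LYP-D3(BJ)/def2-SVP and the LUMO of partner B at -0.7 eV at B3LYP-D3(BJ)/def2-SVP. Partner B has the HOMO of partner B at -8.3 eV at B3LYP-D3(BJ)/def2-SVP, and partner A has the LUMO of partner A at -1.3 eV at B3LYP-D3(BJ)/def2-SVP. Pairing each occupied orbital with the empty orbital of the other partner leaves two gaps. The gap from the HOMO of partner B to the LUMO of partner A at B3LYP-D3(BJ)/def2-SVP, 7.1 eV, is larger than the gap from the HOMO of partner A to the LUMO of partner B at B3LYP-D3(BJ)/def2-SVP, 5.5 eV.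

Next comes the energy of the step. The conversion of complex into product comes with a reaction energy of -49.2 kcal/mol in electronic energy between the minima at the two ends of the path at ωB97M-V/def2-TZVP//B3LYP-D3(BJ)/def2-SVP in the gas phase. The path has a single stage. The climb comes out as a 7.2 kcal/mol barrier in electronic energy above the complex of the two partners at ωB97M-V/def2-TZVP//B3LYP-D3(BJ)/def2-SVP in the gas phase. The blind forecast of 7.0 kcal/mol for the barrier in electronic energy above the complex of the two partners at ωB97M-V/def2-TZVP//B3LYP-D3(BJ)/def2-SVP in the gas phase came out 0.2 kcal/mol too low, which counts as a hit.

The geometry of the saddle point is the next question. The optimised structure has a C5-B6 distance of 1.80 Å at the transition state, and the path ends with a C5-B6 distance of 1.55 Å at the product end of the path. The blind forecast of 1.80 Å for C5-B6 at the transition state came out exactly right, which counts as a hit. The bond that breaks sets out from a B6-H6 distance of 1.21 Å at the reactant end of the path and reaches a B6-H6 distance of 1.24 Å at the transition state. The forecast of 1.33 Å for B6-H6 came out 0.09 Å too long, which counts as a hit. For the new bond to C1, the saddle point shows a C1-H6 distance of 1.92 Å, and the path closes with a C1-H6 distance of 1.10 Å at the product end of the path.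

Bond orders are Wiberg bond orders in the IAO basis and charges are IAO charges, at B3LYP-D3(BJ)/def2-SVP. Take the reacting atoms in turn, each at both points. B6 carries a charge of 0.21 e on B6 at the reactant end of the path, then a charge of 0.03 e on B6 at the transition state. C1 has a charge of -0.02 e on C1 at the reactant end of the path, then a charge of 0.10 e on C1 at the transition state. On C5 the calculation puts a charge of -0.20 e on C5 at the reactant end of the path, then a charge of -0.17 e on C5 at the transition state. H6 shows a charge of -0.02 e on H6 at the reactant end of the path, then a charge of 0.02 e on H6 at the transition state.

How far have the bonds come? C5-B6 has covered 46% of the way to its product bond order, and C1-H6 has covered 10% of the way to its product bond order. B6-H6 has covered 18% of the way to its product bond order, and the three forming and breaking bonds have made 25% of their change in bond order on average. The saddle point has C5-B6 with a bond order of 0.51, C1-H6 with a bond order of 0.09 and B6-H6 with a bond order of 0.79. The carbon-carbon bond shows C5-C1 with a bond order of 2.23. By this measure the triple bond is further from intact than the forecaster expected. At the transition state, C1-H6 is less advanced than C5-B6, and C5-B6 is further along than B6-H6 at the transition state. The calculation assigns the step a synchronicity of 0.57 at the transition state.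

Where does the transition state lie along the path? The blind forecast that the transition state would be early holds: the transition state is early.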